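A: In `CC[C:1](=O)[O:3]/[CH:7]=[N:2]/CC(C)C>>CC[C:1](=O)[N:2](CC(C)C)[CH:7]=[O:3]`, N2-C1 has to form and O3-C1 has to break.

B: So the acyl carbon C1 leaves O3 and lands on N2? What stays attached to C1 on both sides?

A: Its ethyl group and its carbonyl oxygen. On the left, C1 is joined to O3, O3 to C7, and C7 is double-bonded to N2, which carries the isobutyl group. On the right, N2 holds C1, C7 and the isobutyl group, and C7 is a formyl carbon with O3 as its oxygen.

B: And the two bonds at C7?

A: C7-O3 rises to a double bond and C7-N2 drops to a single bond.

B: The step drawn here, read from left to right, is a Mumm rearrangement.

A: The saddle point and the minima on both sides were optimised at B3LYP-D3(BJ)/def2-SVP, and every other level is a single point on those structures.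

B: How high is the barrier at that level? And how far does the number differ at each of the others?

A: Take the shifts from that level, then the barriers. Unless something else is named, barriers are counted from the reactant at its lowest located minimum and given in electronic energy, in the gas phase, at B3LYP-D3(BJ)/def2-SVP.

B: Which level do we take up to begin with?

A: The one whose name differs only in the basis set. From B3LYP-D3(BJ)/def2-SVP to B3LYP-D3(BJ)/6-31G(d)//B3LYP-D3(BJ)/def2-SVP the barrier, counted from the reactant at its lowest located minimum, moves by 0.0 kcal/mol: the two values count as about the same; both barriers are in electronic energy in the gas phase.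

B: And the level with another functional on the original basis set?

A: With B3LYP-D3(BJ)/def2-SVP as the reference, PBE0-D3(BJ)/def2-SVP//B3LYP-D3(BJ)/def2-SVP moves the barrier, counted from the reactant at its lowest located minimum, by no more than 0.3 kcal/mol, in electronic energy in the gas phase: the two values count as about the same.

B: The two remaining levels share one basis set and differ in the functional. What does the first of them do?

A: With B3LYP-D3(BJ)/def2-SVP as the reference, ωB97M-V/def2-TZVP//B3LYP-D3(BJ)/def2-SVP gives a barrier, counted from the reactant at its lowest located minimum, that is 2.1 kcal/mol higher, in electronic energy in the gas phase.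

B: And the other?

A: With B3LYP-D3(BJ)/def2-SVP as the reference, ωB97X-D/def2-TZVP//B3LYP-D3(BJ)/def2-SVP gives a barrier, counted from the reactant at its lowest located minimum, that is 2.2 kcal/mol higher, in electronic energy in the gas phase.

B: Now the barriers themselves, in that order, beginning at the level of the geometry. What are the values?

A: Keeping the structures of the saddle point and of the minima on both sides as B3LYP-D3(BJ)/def2-SVP gave them, the barrier in electronic energy above the reactant at its lowest located minimum in the gas phase is 22.6 kcal/mol at B3LYP-D3(BJ)/def2-SVP, 22.6 kcal/mol at B3LYP-D3(BJ)/6-31G(d), 22.9 kcal/mol at PBE0-D3(BJ)/def2-SVP, 24.7 kcal/mol at ωB97M-V/def2-TZVP and 24.8 kcal/mol at ωB97X-D/def2-TZVP.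

B: That leaves the two ends of the path. On one side C1 sits on O3, on the other it sits on N2. What lies between them in energy, level by level?

A: Beginning at the level of the geometry, the step has a -17.5 kcal/mol reaction energy at B3LYP-D3(BJ)/def2-SVP in the gas phase, in electronic energy, between the reactant and the product, each at its lowest located minimum. Next in the series the calculation has a -15.9 kcal/mol reaction energy at B3LYP-D3(BJ)/6-31G(d)//B3LYP-D3(BJ)/def2-SVP in the gas phase, in electronic energy, between the reactant and the product, each at its lowest located minimum. Then comes a -18.2 kcal/mol reaction energy at PBE0-D3(BJ)/def2-SVP//B3LYP-D3(BJ)/def2-SVP in the gas phase, in electronic energy, between the reactant and the product, each at its lowest located minimum. After that stands a -14.3 kcal/mol reaction energy at ωB97M-V/def2-TZVP//B3LYP-D3(BJ)/def2-SVP in the gas phase, in electronic energy, between the reactant and the product, each at its lowest located minimum. The series closes with a -15.4 kcal/mol reaction energy at ωB97X-D/def2-TZVP//B3LYP-D3(BJ)/def2-SVP in the gas phase, in electronic energy, between the reactant and the product, each at its lowest located minimum.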